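The forecaster thought first of charge on seeing `S1C[C@H]([N:6](CCCC)CCCC)CS[C@]1(C#N)c1ccc(cc1)Cl.C(=O)(NC)[CH2:8][Cl:3]>>c1cc(Cl)ccc1[C@]1(C#N)SC[C@H]([N+:6](CCCC)([CH2:8]C(NC)=O)CCCC)CS1.[Cl-:3]`: two neutral partners should come apart here as ions. The drawing shows a substitution of halide by a tertiary amine. What would that separation cost? The forecaster reasoned that only the mutual attraction of the two ions would ease the transition state. What might help beyond that? The forecaster expected the carbonyl next to C8 to help, because its low-lying acceptor orbital should overlap with the breaking bond and the methylene should be a better target than a simple alkyl chloride. It reasoned that the amide hydrogen could reach toward the departing chloride and ease the charge. What might stand against that help? The forecaster judged that the two butyl chains and the ring carbon on N6 would discourage close approach. It argued that the sulfur atoms and the cyano-bearing carbon should slightly reduce the nucleophilicity of N6. The forecaster assumed that the free energy barrier should lie close to the electronic one.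

What about the shape of the transition state? The forecaster reasoned that uncompensated charge separation would stretch the breaking C8-Cl3 bond well beyond its normal length. It expected the groups around N6 to keep the forming N6-C8 bond long.

All of this needs testing against numbers. The neural network potential OrbMol v2 supplied the structures and energies. Counting starts at the complex of both partners, with gas-phase free energy (low modes after Grimme, 1 atm and 298 K), unless said otherwise.

How high is the step, then? The calculation arrives at a 35.5 kcal/mol barrier. The blind guess of 27.0 kcal/mol for the barrier proved 8.5 kcal/mol too low. The path started from a single initial conformer.

How long are the two changing bonds at the transition state, and how much bond remains in each? Wiberg bond orders and charges come from GFN2-xTB.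

Take the bond that forms. For scale, the optimised structures have N6-C8 at 1.53 Å at the product end of the path. Beside it stands N6-C8 at 2.06 Å at the transition state. The forecast of 2.02 Å for N6-C8 turned out 0.04 Å too short. Alongside that length comes an N6-C8 bond order of 0.36.

Now the bond that breaks. Here the calculation reports a C8-Cl3 bond order of 0.49. What does this bond measure in the reactant? The computed geometry has a C8-Cl3 separation of 1.79 Å at the path's start. Set against it is C8-Cl3 at 2.35 Å in the transition structure. The forecast of 2.40 Å for C8-Cl3 came out 0.05 Å too long. The potential aims to copy ωB97M-V with def2-TZVPD.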